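`COC(=O)[C:3]1=[C:2](C(F)(F)F)[N:9](C)[C:8](=[O:10])[C:7]1=O>>COC(=O)[C:3](/[C:2](C(F)(F)F)=[N:9]/C)=[C:7]=O.[C-:8]#[O+:10]`

`COC(=O)[C:3]1=[C:2](c2ncco2)[N:9](C)[C:8](=[O:10])[C:7]1=[O:4]>>COC(=O)[C:3](/[C:2](c1ncco1)=[N:9]/C)=[C:7]=[O:4].[C-:8]#[O+:10]`

Read from left to right, both reactions drawn here are of one class: each is a loss of carbon monoxide from a pyrrole-2,3-dione to an imidoylketene.

Both the trifluoromethyl member and the oxazol-2-yl member start from the same core, a five-membered ring of four carbons and one nitrogen. Going round the ring, N9 carries a methyl group, C8 is a carbonyl carbon with its oxygen O10, and C7 is a second carbonyl carbon bonded directly to C8. C3 carries the methyl ester and has a ring double bond to C2.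

Two bonds break in each reaction, N9-C8 and C8-C7, and no new bond forms between atoms that were apart. C8 leaves with O10 as carbon monoxide, the small product of both reactions, and C8-O10 rises to a triple bond. In the piece left behind, the ring is gone: N9-C2 rises to a double bond, C3-C2 drops to a single bond, and C7-C3 rises to a double bond. That piece is an open chain with a ketene at C7 and C3, the ester still on C3, and an imine at C2 and N9, with the methyl group still on N9.

The one change between the members is the group on C2: a trifluoromethyl group in one, and in the other an oxazol-2-yl ring, joined through the carbon between its oxygen and nitrogen. Neither breaking bond touches C2. It stands next to N9, which loses its bond to C8, and the group stays on C2 in the product.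

Gaps of 1.0 kcal/mol or less are left uncalled; every barrier below is an electronic energy in the gas phase; both members' barriers are counted from the reactant at its lowest located minimum; each structure is the one optimised at B3LYP-D3(BJ)/def2-SVP, whatever the level of its energy.

At B3LYP/def2-SVP the barrier is 43.8 kcal/mol for the trifluoromethyl member and 44.9 kcal/mol for the oxazol-2-yl member; the trifluoromethyl member's is the lower by 1.1 kcal/mol.

The barriers at B3LYP-D3(BJ)/def2-SVP are 43.3 kcal/mol for the trifluoromethyl member and 44.2 kcal/mol for the oxazol-2-yl member; at 0.9 kcal/mol apart the two are too close to call.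

The barriers move by -0.5 kcal/mol for the trifluoromethyl member and by -0.7 kcal/mol for the oxazol-2-yl member between B3LYP/def2-SVP and B3LYP-D3(BJ)/def2-SVP; with its sign, as the oxazol-2-yl member's barrier less the trifluoromethyl member's, the gap reads +1.1 kcal/mol and then +0.9 kcal/mol: a move of 0.2 kcal/mol.

Across 202 counted pairs of 139 reactions in this class, by size, the median move is 0.6 kcal/mol for a barrier and 0.2 kcal/mol for a gap, and eight gaps of ten move by 0.3 kcal/mol or less; where the gap is called at B3LYP/def2-SVP, in 143 pairs, the order holds at B3LYP-D3(BJ)/def2-SVP in 136, turns in none and is too close to call in 7; this pair is one of those counted.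

As for a further pair of this class, carry the gap over from B3LYP/def2-SVP to B3LYP-D3(BJ)/def2-SVP unchanged and allow 0.3 kcal/mol, which covers eight cases of ten; the barriers themselves move at least twice as far: 0.6 kcal/mol in the median against 0.2 kcal/mol; the 0.3 kcal/mol comes from the spread of the gaps' moves and holds nothing of the error of either level.

Worked on this pair: a move of 0.2 kcal/mol, within the 0.3 kcal/mol that eight of ten keep; the order of the two is called at B3LYP/def2-SVP and too close to call at B3LYP-D3(BJ)/def2-SVP.

How often such an estimate holds was counted on some computed cases of the class; for further cases it may hold less often.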